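On the nitrone `CC[N+:6](=[CH2:8])[O-:9]`, N6 carries an ethyl group and a formal positive charge, O9 carries a formal negative charge, and C8 is a methylene end, double-bonded to N6. On the alkyne `COCC[C:3]#[CH:4]`, C4 is the terminal carbon with its one hydrogen, and C3 carries a chain of two methylene groups ending in a methoxy group. On the product side stands `CC[N:6]1[CH2:8][CH:4]=[C:3](CCOC)[O:9]1`, a neutral molecule with a ring of five atoms. As drawn, from left to right, this step is a 1,3-dipolar cycloaddition of a nitrone to an alkyne. Two new bonds close the ring: C8-C4 forms between the methylene end of the nitrone and the terminal carbon of the alkyne, and O9-C3 forms between the nitrone oxygen and the alkyne carbon that holds the chain. C8-N6 drops to a single bond, which leaves C8 as a ring methylene. C4-C3, a triple bond in the alkyne, is a double bond in the product, and it is the one multiple bond in the ring. The formal charges on N6 and O9 are gone on the product side, where N6 is a ring nitrogen with its ethyl group and O9 is a ring oxygen.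

All energies are electronic energies in the gas phase; each reaction energy is taken between the separate, relaxed molecules of the two sides; both levels are run on one set of geometries, from B3LYP-D3(BJ)/def2-SVP. This step's reaction energy is -43.6 kcal/mol at B3LYP/def2-SVP and -50.8 kcal/mol at B3LYP-D3(BJ)/def2-SVP; that is a shift of -7.2 kcal/mol. Among the 416 steps counted for this class, the shift has a median of -6.9 kcal/mol, eight of ten from -8.7 kcal/mol to -5.4 kcal/mol; among those counted, this step lies inside that span. For a further step of this class, take 6.9 kcal/mol off its reaction energy at B3LYP/def2-SVP to estimate the one at B3LYP-D3(BJ)/def2-SVP, with a margin of 1.8 kcal/mol, that span's farthest reach from its median; such a margin covers the move from one level to the other and says nothing of the error left at the second. On this step: -43.6 kcal/mol less 6.9 kcal/mol gives -50.5 kcal/mol; the value computed at B3LYP-D3(BJ)/def2-SVP is -50.8 kcal/mol, a gap of 0.3 kcal/mol, inside the margin.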